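What can anyone know who holds only the drawing? The forecaster could see the structures, the bonds that change, the level and the medium; it could see no number from the calculation. The step as drawn is `O=[C:4]1[O:5][C@@H:2]2[CH:9]=[CH:6][C@@:8]1(Cl)[C:7](c1ccco1)=[CH:3]2>>O=[C:4]=[O:5].Cl[c:8]1[cH:6][cH:9][cH:2][cH:3][c:7]1-c1ccco1`.

Start with what the drawing settles. On the left, the six carbons C2, C3, C7, C8, C6 and C9 form a ring, with double bonds drawn between C7 and C3 and between C6 and C9. C8 carries the chlorine, and its neighbour C7 carries the furyl group. The carbonyl carbon C4 is joined directly to C8, and through O5 to C2, so a two-atom bridge spans the ring. On the right, that ring is a benzene ring with the chlorine on C8 and the furyl group on C7, and the bridge has left as carbon dioxide. Two bonds are drawn as breaking: C8-C4 and C2-O5.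

The step drawn here, read from left to right, is a retro-Diels-Alder loss of carbon dioxide from the bicyclic adduct of a 2-pyrone and an alkyne.

The drawing leaves three things open: the height of the climb, the stretch of each breaking bond at the top, and how far the whole change has gone there. The forecaster reasoned that the leftover ring would become fully aromatic and that a very stable small molecule would leave. It reasoned that such a strong driving force should pull the transition state toward the reactant side. The forecaster concluded that the transition state would be early. The forecaster expected both breaking bonds to be only moderately stretched. The forecaster judged that C2-O5 would be a little the shorter of the two at the transition state. The forecaster judged that this loss of carbon dioxide would need heating yet go readily. It reasoned that stabilization from the emerging aromatic ring should lower the barrier somewhat.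

Now for the numbers, and energies need a convention: barriers are counted from the reactant at its lowest located minimum; unless something else is named they are given in free energy (low modes after Grimme, 1 atm), in the gas phase, at ωB97M-V/def2-TZVP//B3LYP-D3(BJ)/def2-SVP. What is the balance of the whole step? The two sides are separated by a -61.6 kcal/mol reaction energy in free energy (low modes after Grimme, 1 atm) between the separate, relaxed molecules of the two sides at ωB97M-V/def2-TZVP//B3LYP-D3(BJ)/def2-SVP in the gas phase. How high is the climb on the way there? The calculation gives a barrier in free energy (low modes after Grimme, 1 atm) above the reactant at its lowest located minimum at ωB97M-V/def2-TZVP//B3LYP-D3(BJ)/def2-SVP in the gas phase that comes to 15.8 kcal/mol. The blind forecast of 24.0 kcal/mol for the barrier in free energy (low modes after Grimme, 1 atm) above the reactant at its lowest located minimum at ωB97M-V/def2-TZVP//B3LYP-D3(BJ)/def2-SVP in the gas phase was 8.2 kcal/mol too high.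

Is there one climb or several? The path has a single stage. Its saddle point carries a single imaginary frequency of 583i cm-1.

What happens to the carbon-carbon bond on the way up? The path takes it from a C8-C4 distance of 1.58 Å at the reactant end of the path to a C8-C4 distance of 1.79 Å at the transition state. The forecast of 2.22 Å for C8-C4 was 0.43 Å too long.

The carbon-oxygen bond needs the same two values. The path takes it from a C2-O5 distance of 1.47 Å at the reactant end of the path to a C2-O5 distance of 1.89 Å at the transition state. The forecast of 2.10 Å for C2-O5 was 0.21 Å too long. The guess that C2-O5 would be the shorter breaking bond at the transition state does not hold: it is the longer.

Distances alone leave open how much bonding remains, and that takes another measure: the charges are IAO charges and the bond orders are of Wiberg's kind, in the IAO basis, at B3LYP-D3(BJ)/def2-SVP. The computed structure has a bond order of 0.61 for C8-C4 at the transition state and a bond order of 0.46 for C2-O5. In the ring, the two bonds drawn double on the left carry a bond order of 1.74 for C6-C9 and a bond order of 1.57 for C7-C3. The link inside the bridge shows a bond order of 1.39 for O5-C4.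

Has the charge on the bridge atoms shifted? The oxygen appears as O5 with a charge of -0.33 e at the reactant end of the path, and then as O5 with a charge of -0.39 e at the transition state. The carbonyl carbon appears as C4 with a charge of 0.51 e at the reactant end of the path, and then as C4 with a charge of 0.52 e at the transition state.

What does the motion over the top look like? Of the stretching of the two breaking bonds in the imaginary mode, C8-C4 makes up 47%. How far has each bond come? C8-C4 has made 29% of its change in bond order at the transition state. C2-O5 has made 48% of its change in bond order. On average the two breaking bonds stand at 38% of their change in bond order. The blind forecast that the transition state would be early holds: this is an early transition state.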